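How high is the barrier of this one step? I write it down: `c1c(c(cc2c1c(N)nc(n2)N1CCN(CC1)c1[cH:9][cH:1]ncn1)OC)OC.[CH3:8]>>C1CN(CCN1C1=NC=N[CH:1][C@H:9]1[CH3:8])c1nc2cc(OC)c(cc2c(N)n1)OC`. The change drawn is an attack of a small carbon radical on a ring carbon of a six-membered aromatic ring.

I read the labels. C8 is the carbon of the methyl radical. C9 is a ring carbon with one hydrogen. Its neighbours in the ring are C1 and the carbon that carries a nitrogen of the piperazine ring. C1 has one hydrogen too, and its other ring neighbour is a nitrogen. The reacting ring holds two nitrogens.

Now I list the bond changes. One bond forms, C9-C8. No bond breaks. C9-C1 falls to a single bond. In the product, C9 carries a hydrogen and the methyl group, and C1 is drawn as a radical carbon with one hydrogen.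

Two questions on geometry are open. How long is the new bond at the saddle point? How long is the ring bond C9-C1 there?

I take the ring bond now. The computed structure shows C9-C1 measuring 1.37 Å at the reactant end of the path. For the new bond, the calculation gives a C9-C8 separation of 2.19 Å in the transition state, with C9-C1 measuring 1.40 Å at the transition state. I set these beside C9-C8 at 1.55 Å at the product end and C9-C1 measuring 1.50 Å at the path's end.

I turn to the energy. For that, the scale is gas-phase free energy (1 atm, 298 K, Grimme's treatment of low modes), from the isolated molecules. The source of energies and structures is a neural network potential named OrbMol v2. So how large is the barrier? The computation shows a barrier of 19.0 kcal/mol. And where does the step stand once the new bond is made? I write down a reaction energy of -4.5 kcal/mol between the separated, relaxed molecules of both sides. The path was traced from one starting conformer. The potential approximates ωB97M-V/def2-TZVPD. The energy of the separated reactants was raised by four tenths of a kcal/mol, to match DFT on steps of this kind.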